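Which number is "the barrier" of this step, when one saddle point seems to come with several values?

Let us begin with the drawing: `CC(C)OC[C:3]#[CH:6].C1CO[BH:9]O1>>CC(C)OC/[CH:3]=[CH:6]/[B:9]1OCCO1`. C6 is the end carbon of the triple bond and carries one hydrogen. Its partner C3 carries a methylene group, and that methylene is joined to the oxygen of an isopropyl ether. The second molecule is a five-membered ring of two oxygens, two carbons and a boron atom. B9 bears H9 and both ring oxygens. Reading across the arrow, two bonds form, C6-B9 and C3-H9, and one breaks, B9-H9. C6-C3 is drawn as a double bond on the right.

The step drawn here, read from left to right, is a hydroboration of an alkyne by a free monomeric borane, boron and hydrogen adding to one side over four centres.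

Now we can put your question in pieces. How high does the saddle point stand? How far does that height move when the energy comes from another level of theory? And where does the path end?

One convention comes first: what follows is electronic energy at ωB97M-V/def2-TZVP on geometries from B3LYP-D3(BJ)/def2-SVP in the gas phase, with each barrier counted from the separated molecules, wherever nothing else is named. With that agreed, the calculation gives the step a barrier that comes to 31.8 kcal/mol above the separated molecules, in electronic energy at ωB97M-V/def2-TZVP//B3LYP-D3(BJ)/def2-SVP in the gas phase.

Next, keep the structures and change only the method that supplies their energies. Set side by side, the barrier in electronic energy above the separated molecules in the gas phase, always with the saddle point and the minima on both sides as optimised at B3LYP-D3(BJ)/def2-SVP, comes to 29.0 kcal/mol at B3LYP-D3(BJ)/def2-SVP, 37.3 kcal/mol at B3LYP/6-31G(d), 29.7 kcal/mol at M06-2X/6-31G(d) and 31.8 kcal/mol at ωB97M-V/def2-TZVP.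

The fair reference for each of these is the level that produced the geometry. Measured against that reference, in electronic energy in the gas phase, the change from B3LYP-D3(BJ)/def2-SVP to B3LYP/6-31G(d)//B3LYP-D3(BJ)/def2-SVP raises the barrier, counted from the separated molecules, by 8.3 kcal/mol. The second comparison runs the same way: in electronic energy in the gas phase, the change from B3LYP-D3(BJ)/def2-SVP to M06-2X/6-31G(d)//B3LYP-D3(BJ)/def2-SVP moves the barrier, counted from the separated molecules, by 0.7 kcal/mol: the two values count as about the same.

That leaves the far end of the path, the product `CC(C)OC/[CH:3]=[CH:6]/[B:9]1OCCO1`, with B9 on C6 and the former H9 on C3.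

The step shows a -43.5 kcal/mol reaction energy between the minima at the two ends of the path, in electronic energy at B3LYP-D3(BJ)/def2-SVP in the gas phase.

It also shows a -42.7 kcal/mol reaction energy between the minima at the two ends of the path, in electronic energy at ωB97M-V/def2-TZVP//B3LYP-D3(BJ)/def2-SVP in the gas phase.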